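Which bonds change in the step `C[C:3]1=[CH:5][CH2:10][S:6](=O)(=O)[CH2:4][CH:8]=[C:1]1c1ccco1>>C/[C:3]([CH:5]=[CH2:10])=[C:1](\c1ccco1)[CH:8]=[CH2:4].O=[S:6]=O`, and what barrier belongs to it? In `C[C:3]1=[CH:5][CH2:10][S:6](=O)(=O)[CH2:4][CH:8]=[C:1]1c1ccco1`, S6 carries two oxygen atoms and stands between two methylene carbons, C10 and C4, in a seven-membered ring of six carbons and one sulfur. C10 is bonded to C5 and C4 to C8, and each of C5 and C8 carries one hydrogen. C5 is doubly bonded to C3, which bears a methyl group. C8 is doubly bonded to C1, which bears a furan ring through the carbon next to the furan oxygen. C3 and C1, the two substituted ring carbons, are joined to each other by a single bond. On the other side of the arrow stand `C=C/C(C)=C(\C=C)c1ccco1` and `O=S=O`.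

As drawn, from left to right, this step is a cheletropic loss of sulfur dioxide from a 2,7-dihydrothiepine 1,1-dioxide to a hexa-1,3,5-triene whose middle double bond is cis along the chain. In the triene that forms, the chain runs cis through the middle double bond, so the two other groups on that bond, one of them a methyl group, stand cis to each other; whether the bond is labelled E or Z depends only on the priority ranks of its groups.

Two bonds break, C10-S6 and C4-S6, and S6 leaves with both its oxygen atoms. C10-C5 rises to a double bond, and C8-C4 rises to a double bond. C10 and C4 become the two methylene ends of the triene. C3-C1 rises to a double bond at the middle of the chain. C5-C3 drops to a single bond, and C1-C8 drops to a single bond.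

The level is B3LYP-D3(BJ)/def2-SVP throughout, and the kind of energy is electronic; nothing was optimised in a solvent model: the gas-phase geometries are kept, and the energy in such a model is computed on them as they are; a barrier is counted from the reactant at its lowest located minimum. This step's barrier is 21.7 kcal/mol in the gas phase and 22.3 kcal/mol in a conductor-like polarizable continuum model of toluene: a change of +0.6 kcal/mol. Among the steps counted for the class, 137 in all, the same change of medium shifts the barrier by +0.6 kcal/mol in the median, and by +0.1 kcal/mol to +0.8 kcal/mol in eight of ten; this step is one of the counted; it lies within that span. Should a further step of the class come up, its barrier in the gas phase plus 0.6 kcal/mol stands for the one in the conductor-like model of toluene; the margin that goes with the estimate is 0.5 kcal/mol, the span's greatest distance from the median; the margin is on the shift alone, not on how true the continuum model is; the margin of this class is larger than half of its median shift (0.5 kcal/mol against 0.6 kcal/mol): in eight of ten counted steps the barrier shifts the same way, by +0.1 kcal/mol at one end and +0.8 kcal/mol at the other. Put to this step, the rule gives 21.7 kcal/mol plus 0.6 kcal/mol, or 22.3 kcal/mol: to the tenth the barrier computed in the conductor-like model of toluene; with nothing added the gap would be 0.6 kcal/mol. B3LYP-D3(BJ)/def2-SVP puts this step's gas-phase barrier too low: on the same geometries ωB97M-V/def2-TZVP gives 39.5 kcal/mol.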